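In the alkene `CCO[C:4]1=[CH:8]CCCC1`, the double bond C8-C4 lies inside a six-membered carbon ring. C4 bears an ethoxy group, and C8 bears a single hydrogen atom. The other reactant, `[N-:6]=[N+:7]=[O:2]`, is a chain of three atoms: N6 at one end with a formal negative charge, N7 in the middle with a formal positive charge, and O2 at the other end. The step as drawn is `[N-:6]=[N+:7]=[O:2].CCO[C:4]1=[CH:8]CCCC1>>CCO[C@:4]12CCCC[C@H:8]1[O:2][N:7]=[N:6]2`.

The step drawn here, read from left to right, is a 1,3-dipolar cycloaddition of nitrous oxide to an alkene.

Two bonds form: O2-C8 joins the oxygen end of the chain to the carbon bearing the hydrogen, and N6-C4 joins the nitrogen end to the carbon bearing the ethoxy group. C8-C4 drops to a single bond, and so does O2-N7. The product, `CCO[C@:4]12CCCC[C@H:8]1[O:2][N:7]=[N:6]2`, has a new five-membered ring fused to the six-membered carbon ring, and the ethoxy group stays on C4. The reacting atoms form a ring of five atoms at the saddle point, which was located at B3LYP-D3(BJ)/def2-SVP, as were the minima on both sides. How high does that saddle point lie, what does the reaction energy come to, and how far do these numbers differ from level to level?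

Here the level is B3LYP-D3(BJ)/def2-SVP in the gas phase, energies are told in electronic energy and a barrier is measured from the separated molecules, save where something else is named. For this step, the calculation gives a 28.7 kcal/mol barrier at B3LYP-D3(BJ)/def2-SVP in the gas phase, in electronic energy, above the separated molecules. The two sides of the step are separated by a reaction energy of -5.0 kcal/mol at B3LYP-D3(BJ)/def2-SVP in the gas phase, in electronic energy, between the separate, relaxed molecules of the two sides.

Every other level here is a single point on these optimised geometries. What does each one assign to this saddle point? The first single point returns a 31.5 kcal/mol barrier at M06-2X/6-31G(d)//B3LYP-D3(BJ)/def2-SVP in the gas phase, in electronic energy, above the separated molecules. For the two sides of the step, it yields a reaction energy of -15.3 kcal/mol at M06-2X/6-31G(d)//B3LYP-D3(BJ)/def2-SVP in the gas phase, in electronic energy, between the separate, relaxed molecules of the two sides. From B3LYP-D3(BJ)/def2-SVP to M06-2X/6-31G(d)//B3LYP-D3(BJ)/def2-SVP the barrier, counted from the separated molecules, rises by 2.8 kcal/mol; both barriers are in electronic energy in the gas phase.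

The next single point changes the functional and keeps the basis set of the optimisation, and it comes to a 29.9 kcal/mol barrier at PBE0-D3(BJ)/def2-SVP//B3LYP-D3(BJ)/def2-SVP in the gas phase, in electronic energy, above the separated molecules. Its value for the two sides is a reaction energy of -9.0 kcal/mol at PBE0-D3(BJ)/def2-SVP//B3LYP-D3(BJ)/def2-SVP in the gas phase, in electronic energy, between the separate, relaxed molecules of the two sides. From B3LYP-D3(BJ)/def2-SVP to PBE0-D3(BJ)/def2-SVP//B3LYP-D3(BJ)/def2-SVP the barrier, counted from the separated molecules, rises by 1.2 kcal/mol; both barriers are in electronic energy in the gas phase.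

The remaining single point keeps that functional and changes the basis set, which brings a 32.4 kcal/mol barrier at PBE0-D3(BJ)/def2-TZVP//B3LYP-D3(BJ)/def2-SVP in the gas phase, in electronic energy, above the separated molecules. The two sides of the step stand at a reaction energy of -6.7 kcal/mol at PBE0-D3(BJ)/def2-TZVP//B3LYP-D3(BJ)/def2-SVP in the gas phase, in electronic energy, between the separate, relaxed molecules of the two sides. From B3LYP-D3(BJ)/def2-SVP to PBE0-D3(BJ)/def2-TZVP//B3LYP-D3(BJ)/def2-SVP the barrier, counted from the separated molecules, rises by 3.7 kcal/mol; both barriers are in electronic energy in the gas phase.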